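Take `C/[C:2](C1CC1)=[S+:4]\[O-:1].CC(=O)[C:7]#[CH:6]>>CC(=O)[C:7]1=[CH:6][O:1][S:4][C@:2]1(C)C1CC1` and ask which bonds have to be made and which have to be broken. C2-C7 and O1-C6 form, and no bond breaks outright. C2-S4 drops to a single bond, and C7-C6 drops to a double bond. S4-O1 is drawn as a single bond on both sides of the arrow.

What do the two partners bring? On the left you have `C/[C:2](=[S+:4]\[O-:1])C1CC1`, and the part of it to watch is the chain C2, S4, O1. C2 is double-bonded to S4, and S4 is singly bonded to O1. S4 bears a formal plus charge and O1 a formal minus charge. C2 also carries a methyl group and a cyclopropyl group. The other partner, `[CH:6]#[C:7]C(C)=O`, is a terminal alkyne: C6 bears the hydrogen and C7 bears the acetyl group.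

Which end goes where? Read it off the drawing: C2 joins C7, the carbon with the acetyl group, and O1 joins C6, the carbon with the hydrogen. Now walk around the new connections, from C2 to S4, to O1, to C6, to C7 and back to C2. The product `CC(=O)C1=COS[C@]1(C)C1CC1` holds a ring of five atoms in exactly that sequence.

What has become of each atom? C2 now has four single bonds, to the methyl group, the cyclopropyl group, S4 and C7. S4 has two single bonds, to C2 and O1, and O1 links S4 to C6. The double bond between C6 and C7 lies inside the ring, the acetyl group stays on C7, and the product is drawn with no formal charges. Both new bonds belong to the same step, and at the saddle point the reacting atoms form a ring of five atoms.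

No structure was relaxed in a solvent: each number there rests on single points at the gas-phase geometries and is set against the gas phase; energies are electronic, at B3LYP-D3(BJ)/def2-SVP, the barrier counted from the complex of the two partners; 0.5 kcal/mol or less counts as about the same. The calculation gives this step a barrier of 16.3 kcal/mol in the gas phase. In the conductor-like model acetonitrile lowers the barrier by 1.7 kcal/mol and toluene lowers it by 0.9 kcal/mol. In SMD acetonitrile lowers the barrier by 1.8 kcal/mol and toluene lowers it by 0.6 kcal/mol. For each solvent the two continuum models, the conductor-like one and SMD, give barriers within 0.5 kcal/mol of each other. By charge is meant the IAO charge. The labelled atoms are C2, S4 and O1 of `C/[C:2](=[S+:4]\[O-:1])C1CC1` with C6 and C7 of `[CH:6]#[C:7]C(C)=O`: at them C2-C7 and O1-C6 form, C2-S4 drops to a single bond, and C7-C6 drops to a double bond. The labelled atoms bear 0.51 e less charge, whatever its sign, at the transition state than at the reactant end of the path. Take 100 steps computed alike whose labelled atoms bear over 0.10 e less charge, signs aside, at the transition state: acetonitrile in the conductor-like model lowers the barrier in 31 of them, leaves it about the same in 36 and raises it in 33; this step is among the 31 with the lower barrier; in SMD acetonitrile lowers this step's barrier. The def2-SVP basis is too small for the bonds of oxidised sulfur. With the geometries unchanged, a better level, ωB97M-V/def2-TZVP, gives this step a gas-phase barrier of 24.5 kcal/mol.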